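The step as drawn: `c12c(cc(C)cc1)C(N(c1[c:8]c(N)ccc1O2)C[CH:4]=[CH2:3])=O>>c1cc2Oc3c4N(C[C@H:4]([CH2:3])[c:8]4c(cc3)N)C(=O)c2cc1C`.

Which groups sit on or next to the reacting atoms? C8 is a ring carbon with no hydrogen, and it holds the open valence. One of its ring neighbours bears the amino group and the other bears the ring nitrogen. That nitrogen also carries a carbonyl group and the allyl chain. In the chain, C4 is the inner alkene carbon and C3 the terminal methylene carbon.

Which bonds change? The drawing shows an attack of an aryl radical on an allyl group that closes a five-membered ring. The drawing has C4-C8 as the new bond, and C3-C4 becomes single. In the product, C4 is a ring carbon carrying C3, and C3 holds the open valence.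

How close do C4 and C8 come at the saddle point, and what has become of the double bond there? The calculation finds C4-C8 measuring 2.35 Å in the transition structure and C3-C4 at 1.34 Å at the saddle.

How do these lengths compare with the two minima? For the alkene bond, the two structures show C3-C4 measuring 1.32 Å at the path's start and C3-C4 at 1.49 Å at the path's end. The new ring bond stands as C4-C8 at 1.52 Å in the path's last minimum.

That leaves the energies. For these, the zero is the path's first minimum, in gas-phase electronic energy. The origin of both energies and geometries is a neural network potential, OrbMol v2.

How high is the climb to this geometry? The closure has a 1.3 kcal/mol barrier. A single starting conformer underlies the barrier.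

And where does the step finish? The calculation assigns it a reaction energy of -36.2 kcal/mol, between the two end minima. The potential mimics ωB97M-V in def2-TZVPD.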